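Look at this step with me: `C=C[C:6]#[N+:1][O-:4].CC[C:2](C(F)F)=[O:3]>>C=C[C:6]1=[N:1][O:4][C@:2](CC)(C(F)F)[O:3]1`. On the left you have C6, which carries a vinyl group and is joined to N1, and N1 in turn holds O4. Formal charges sit on N1 and O4. On the right you have a carbonyl group, and its carbon C2 bears an ethyl group and a difluoromethyl group. Which atoms meet? O3 of the carbonyl group joins C6, and O4 joins C2. C6-O3 forms and O4-C2 forms, so two bonds form and a ring of five atoms appears: C6, N1, O4, C2 and O3. O3-C2 drops to a single bond. C6-N1 is drawn triple on the left and double on the right, and the formal charges are gone from the drawing of the product.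

As drawn, from left to right, this step is a 1,3-dipolar cycloaddition of a nitrile oxide to a carbonyl group.

The drawing gives you no height for the climb. How high is the barrier of this step? And when you say "the barrier", which number do you mean, given that one saddle point can be quoted in several ways? Let us fix a starting convention: the level is ωB97M-V/def2-TZVP//B3LYP-D3(BJ)/def2-SVP in the gas phase, the energies are given in electronic energy and a barrier is counted from the separated molecules, unless something else is named. How high, then? This saddle point has a barrier that comes to 8.3 kcal/mol in electronic energy above the separated molecules at ωB97M-V/def2-TZVP//B3LYP-D3(BJ)/def2-SVP in the gas phase.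

Does that number stay put when you keep the structures and change only the method behind the energy? Side by side, the barrier in electronic energy above the separated molecules in the gas phase, always with the saddle point and the minima on both sides as optimised at B3LYP-D3(BJ)/def2-SVP, comes to 6.1 kcal/mol at B3LYP-D3(BJ)/def2-SVP, 6.7 kcal/mol at PBE0-D3(BJ)/def2-SVP, 11.4 kcal/mol at ωB97X-D/6-311+G(d,p), 13.0 kcal/mol at ωB97X-D/def2-TZVP and 8.3 kcal/mol at ωB97M-V/def2-TZVP.

Now compare each level with the one that produced the geometries. Start with the closest pairing on the list. In electronic energy in the gas phase, the change from B3LYP-D3(BJ)/def2-SVP to PBE0-D3(BJ)/def2-SVP//B3LYP-D3(BJ)/def2-SVP moves the barrier, counted from the separated molecules, by 0.6 kcal/mol: the two values count as about the same. And the next comparison? In electronic energy in the gas phase, the change from B3LYP-D3(BJ)/def2-SVP to ωB97X-D/6-311+G(d,p)//B3LYP-D3(BJ)/def2-SVP raises the barrier, counted from the separated molecules, by 5.3 kcal/mol. What about the remaining one? In electronic energy in the gas phase, the change from B3LYP-D3(BJ)/def2-SVP to ωB97X-D/def2-TZVP//B3LYP-D3(BJ)/def2-SVP raises the barrier, counted from the separated molecules, by 6.9 kcal/mol.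

Where does the step lead, once the ring has closed? The path shows a -26.9 kcal/mol reaction energy in electronic energy between the minima at the two ends of the path at B3LYP-D3(BJ)/def2-SVP in the gas phase. It also shows a -36.0 kcal/mol reaction energy in electronic energy between the minima at the two ends of the path at ωB97M-V/def2-TZVP//B3LYP-D3(BJ)/def2-SVP in the gas phase.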